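In `C[C@@:7]1([CH:3]=O)[CH:6]=[CH:2][CH:1]=[C:4]1C1CCCC1>>C[C:7]1=[C:4](C2CCCC2)[CH:1]=[CH:2][C@H:6]1[CH:3]=O` one bond has to be made, C3-C6, and one has to be broken, C3-C7. C3 is the carbon of the formyl group, and it carries its oxygen and its hydrogen with it. The ring is a five-membered carbocycle, read in the order C7, C6, C2, C1, C4. In the reactant C7 is its one saturated carbon: it bears the methyl group and the formyl group, and it is bonded to C6 and C4 in the ring. The other four ring atoms make up a diene, with double bonds at C6-C2 and C1-C4 and a single bond at C2-C1. C4 bears the cyclopentyl group, and C1, C2 and C6 each bear one hydrogen.

Now follow the formyl group. It leaves C7 and arrives at C6, the ring neighbour of C7, so it crosses one ring bond. In the product C6 has four neighbours, namely C2, C7, C3 and its hydrogen, so C6-C2 drops to a single bond. C7 has three neighbours there, namely the methyl carbon, C6 and C4, so C7-C4 rises to a double bond. The rest of the ring answers to this: C1-C4 drops to a single bond, and C2-C1 rises to a double bond. The diene of the product runs C7, C4, C1, C2. No hydrogen changes its place, and the methyl and cyclopentyl groups stay on C7 and C4. C7 is the stereocentre of the reactant, and C6 is the stereocentre of the product. How high is the barrier for this shift?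

No structure was relaxed in a solvent: each number there rests on single points at the gas-phase geometries and is set against the gas phase; energies are electronic, at B3LYP-D3(BJ)/def2-SVP, the barrier counted from the minimum at the reactant end of the path; 0.5 kcal/mol or less counts as about the same. For the shift of the formyl group, the calculation gives a barrier of 14.4 kcal/mol in the gas phase. The conductor-like model raises the barrier by 0.1 kcal/mol in acetonitrile and raises it by 0.1 kcal/mol in toluene: both count as about the same as in the gas phase. SMD lowers the barrier by 0.2 kcal/mol in acetonitrile and lowers it by 0.3 kcal/mol in toluene: both count as about the same as in the gas phase. The conductor-like model and SMD lie within 0.5 kcal/mol of each other in the barrier, for each solvent. The charges are IAO charges. The labelled atoms are the formyl carbon C3 and the five ring carbons C7, C6, C2, C1 and C4; at them C3-C6 forms, C3-C7 breaks, C7-C4 rises to a double bond, C2-C1 rises to a double bond, C6-C2 drops to a single bond and C1-C4 drops to a single bond. Signs aside, the labelled atoms bear about as much charge at the transition state as at the reactant end of the path. Of every 100 steps computed alike whose labelled atoms bear about as much charge, signs aside, at the transition state, acetonitrile in the conductor-like model lowers the barrier in 46, leaves it about the same in 36 and raises it in 18: this step is one of the 36 with about the same barrier; in SMD acetonitrile leaves this step's barrier about the same.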